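Start with the azide `[N-]=[N+]=Nc1c(F)c(F)c(F)c(F)c1F` and the alkyne `C#CC1CC1`, and draw the ring closure with its labels: `Fc1c(F)c(F)c([N:8]=[N+:9]=[N-:4])c(F)c1F.C1CC1[C:1]#[CH:2]>>Fc1c(F)c(F)c(-[n:8]2[n:9][n:4][c:1](C3CC3)[cH:2]2)c(F)c1F`. The second azide, `N#Cc1ccc(N=[N+]=[N-])cc1`, meets the same alkyne: `N#Cc1ccc([N:8]=[N+:9]=[N-:4])cc1.C1CC1[C:1]#[CH:2]>>N#Cc1ccc(-[n:8]2[n:9][n:4][c:1](C3CC3)[cH:2]2)cc1`. On the alkyne, C1 carries the cyclopropyl group and C2 carries a hydrogen. On the azide, N8 carries the aromatic ring, N4 is the bare end, and N9 stands between them. Two bonds form, N8-C2 and N4-C1. The product has a five-membered ring made of three nitrogens and two carbons.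

The one thing that differs between the two reactions is the group on N8: pentafluorophenyl in one, 4-cyanophenyl in the other. So the change sits directly on an atom that gains a bond. In the pentafluorophenyl ring, fluorines stand on both carbons next to the one holding N8. In the 4-cyanophenyl ring those two carbons hold hydrogens, and the cyano group stands across the ring from N8.

What does this swap do to the barrier? What follows is electronic energy at ωB97M-V/def2-TZVP on geometries from B3LYP-D3(BJ)/def2-SVP in the gas phase, with each barrier counted from the separated molecules, wherever nothing else is named. The calculation finds that going from the 4-cyanophenyl member to the pentafluorophenyl member lowers the barrier in electronic energy above the separated molecules at ωB97M-V/def2-TZVP//B3LYP-D3(BJ)/def2-SVP in the gas phase by 1.9 kcal/mol, from 20.0 kcal/mol to 18.1 kcal/mol.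

Now to each transition state. The group stands on N8. The bond to ask about next is N8-C2, and then its partner N4-C1. How long is each one? In the optimised structures, N8-C2 at the transition state of the pentafluorophenyl member, 2.22 Å, is longer than N4-C1, 2.12 Å, and N4-C1 at the transition state of the 4-cyanophenyl member, 2.14 Å, is shorter than N8-C2, 2.23 Å.

Lengths are one measure, and bond order is another. Here bond orders are Wiberg bond orders in the IAO basis, at B3LYP-D3(BJ)/def2-SVP. How evenly do the two new bonds grow within each member? For the azide with the five fluorines, N4-C1 and N8-C2 are about equally far along at the transition state of the pentafluorophenyl member. For the azide with the cyano group, N4-C1 and N8-C2 are about equally far along at the transition state of the 4-cyanophenyl member. Setting the pair side by side, the two members are about the same in the N8-C2 distance, the N4-C1 distance, the share of its change in bond order that N8-C2 has made and the share of its change in bond order that N4-C1 has made, all at the transition state. As for the place on the path, the transition state is early in both members.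

Where does the step end? The reaction energy in electronic energy between the separate, relaxed molecules of the two sides at ωB97M-V/def2-TZVP//B3LYP-D3(BJ)/def2-SVP in the gas phase for the 4-cyanophenyl member, -71.6 kcal/mol, and that for the pentafluorophenyl member, -71.2 kcal/mol, are about the same.

Finally, the barriers once more, from the calculation that supplied the geometries: the barrier in electronic energy above the separated molecules at B3LYP-D3(BJ)/def2-SVP in the gas phase for the pentafluorophenyl member, 12.2 kcal/mol, is lower than that for the 4-cyanophenyl member, 14.2 kcal/mol.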